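In `[N-:2]=[N+:6]=[O:4].c1cc(C[C:8]#[CH:9])co1>>c1cc(C[c:8]2[n:2][n:6][o:4][cH:9]2)co1`, one hydrogen sits on C9 and a methylene group sits on C8. As drawn, from left to right, this step is a 1,3-dipolar cycloaddition of nitrous oxide to an alkyne.

What is each molecule? The first partner, `[N-:2]=[N+:6]=[O:4]`, is a chain of three atoms: N2 at one end with a formal negative charge, N6 in the middle with a formal positive charge, and O4 at the other end. Neither end bears a substituent. The alkyne `[CH:9]#[C:8]Cc1ccoc1` has C9 at its terminus. Its methylene group links C8 to a furan ring, at a ring carbon that is not bonded to the ring oxygen.

Which bonds change? O4-C9 forms, and N2-C8 forms. Each end of the chain thus meets one alkyne carbon, oxygen on the carbon with the hydrogen, nitrogen on the carbon with the methylene group.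

What becomes of the drawn multiple bonds? In `c1cc(C[c:8]2[cH:9][o:4][n:6][n:2]2)co1`, C8, N2, N6, O4 and C9 make up a ring. C9-C8, drawn triple in the alkyne, is now a ring bond; O4-N6 and N6-N2, drawn double in the chain, are ring bonds too, and N2 and N6 carry no formal charge.

Nothing was optimised in a solvent model: the gas-phase geometries are kept, and the energy in such a model is computed on them as they are; one level serves throughout, B3LYP-D3(BJ)/def2-SVP, and the energies are electronic; each barrier stands above the separated molecules. The barrier of this step is 24.8 kcal/mol in a conductor-like polarizable continuum model of acetonitrile, 23.7 kcal/mol in the SMD (solvation model based on density) continuum model of acetonitrile: a change of -1.1 kcal/mol. Looking at all 99 counted steps of this class, the shift of the barrier has -1.1 kcal/mol as its median and -1.2 kcal/mol to -0.7 kcal/mol as the span of eight in ten; this step, itself counted, lies within that span. If a further step of this class is in question, the barrier in the SMD model of acetonitrile is estimated as the one in the conductor-like model of acetonitrile less 1.1 kcal/mol; that estimate has a margin of 0.4 kcal/mol, the farthest that the span runs from its median; no error of a continuum model is in that margin, only the spread of the shift. Put to this step, the rule gives 24.8 kcal/mol less 1.1 kcal/mol, or 23.7 kcal/mol: to the tenth the barrier computed in the SMD model of acetonitrile; had nothing been taken off, 1.1 kcal/mol would lie between the two.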